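The reactant `N[C:7](=[O:3])[CH:2](N)[C:6](N)=O` carries two primary amide groups on one central carbon, C2, which also bears an amino group and a hydrogen. One amide is built on C7, whose carbonyl oxygen is O3; the other is built on C6. In the product `N/[CH:2]=[C:7](/N)[O:3][C:6](N)=O` the C6 carbamoyl unit sits on O3, and C7 and C2 are drawn with a double bond between them, each with an amino group attached. With labels, the step is `N[C:7](=[O:3])[CH:2](N)[C:6](N)=O>>N/[C:7]([O:3][C:6](N)=O)=[CH:2]/N`. Reading the two drawings side by side, C6-O3 forms and C2-C6 breaks, while C2-C7 rises to a double bond and C7-O3 drops to a single bond. The four atoms O3, C7, C2 and C6 make up the ring of reacting atoms at the transition state.

What would one expect from the structures alone? The forecaster reasoned that a four-centre shift of an acyl group in a neutral molecule with no catalyst should be costly. It thought that the nucleophilic amide oxygen and the electrophilic carbonyl carbon would help, and that the amino group on C2 would relieve the carbanion-like carbon only in part, so a high barrier was expected. On the sequence, the forecaster argued that oxygen should displace carbon from an acyl carbon by addition and then elimination, so that C6-O3 would change before C2-C6. From the same reasoning the forecaster inferred that the path through its single saddle would show two stages. The forecaster judged that the geometry would have to reorganise strongly, and it expected a transition state midway between the two minima.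

Two conventions are needed for following the path. For the energies, unless something else is named, an energy here is an electronic energy at B3LYP-D3(BJ)/def2-SVP in the gas phase, and a barrier is counted from the minimum at the reactant end of the path. For the bonding, bond orders are Wiberg bond orders in the IAO basis and charges are IAO charges.

The pair to watch from the reactant end is the contact between O3 and C6 on one side and the bond of C6 to C2 on the other. In the calculation, 23% into the stretch of the path in which the bonds change, the electronic energy at B3LYP-D3(BJ)/def2-SVP in the gas phase stands at 52.1 kcal/mol above the minimum at the reactant end of the path; C6-O3 is 2.04 Å long (bond order 0.14), C2-C6 is 1.88 Å long (0.69).

The next question is where the top of the profile stands and how high it is. The saddle point corresponds to a barrier of 72.8 kcal/mol in electronic energy above the minimum at the reactant end of the path at B3LYP-D3(BJ)/def2-SVP in the gas phase. A single-point energy on the same geometry gives a barrier of 74.4 kcal/mol in electronic energy above the minimum at the reactant end of the path at ωB97M-V/def2-TZVP//B3LYP-D3(BJ)/def2-SVP in the gas phase. Regarding the height, the blind forecast of 40.0 kcal/mol for the barrier in electronic energy above the minimum at the reactant end of the path at B3LYP-D3(BJ)/def2-SVP in the gas phase was 32.8 kcal/mol too low. As to the location of the saddle point, the blind forecast that the transition state would be central holds: judged by how far the bond changes have come, the transition state is central.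

Beyond the saddle point the same two distances remain the thing to look at, now on the product side. Here 74% into the stretch of the path in which the bonds change, the electronic energy at B3LYP-D3(BJ)/def2-SVP in the gas phase stands at 55.3 kcal/mol above the minimum at the reactant end of the path; C6-O3 is 1.50 Å long (bond order 0.81), C2-C6 is 2.44 Å long (0.06).

Two matters concerning the course of the migration remain. The blind forecast that the path would run in two stages does not hold: the path runs in one stage. For the sequence of the two bonds at C6, the forecast that C6-O3 would change before C2-C6 along the path has the numbers leaning against it: the bond orders put C2-C6 ahead, though not by enough on every measure for a firm call.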